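I look for the bonds to make and break in `c1ccc(-c2cc3ncnc([S@@:5]([CH2:2][CH:3]=[CH2:8])=[O:4])n3n2)cc1>>[CH2:8]([CH:3]=[CH2:2])[O:4][S:5]c1n2nc(-c3ccccc3)cc2ncn1`. C8-O4 forms. C2-S5 breaks. The reaction is a [2,3]-sigmatropic shift of an allyl sulfoxide. Now I read the atoms. S5 bears O4, C2 and a ring carbon. C2 is joined to C3, and C3 is double-bonded to C8. The heterocycle is a six-membered ring fused to a five-membered ring, and the five-membered ring bears a phenyl group. Next, the product side. O4 sits between S5 and C8. S5-O4 becomes a single bond. C3-C2 becomes double. C8-C3 becomes single.

So I have my questions. How long are the two reacting bonds at the transition state? I take the outer values too. For the bond that breaks, I note C2-S5 measuring 1.84 Å at the reactant end of the path. For the bond that forms, I note C8-O4 at 1.45 Å at the product end of the path. The saddle point shows 2.06 Å for C8-O4 and 2.39 Å for C2-S5 at the transition state.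

One definition: bond orders are Wiberg values, by GFN2-xTB. What do the two reacting bonds carry at the transition state? The computation yields a C8-O4 bond order of 0.30 at the saddle point and a C2-S5 bond order of 0.37. What about sulfur's oxygen? The optimised structure has an S5-O4 bond order of 1.66. For the carbon chain, I get a C3-C2 bond order of 1.47 and a C8-C3 bond order of 1.48.

Now the energy. How large is the barrier, and where does the step finish? For energies, barriers start from the minimum at the start of the path, in gas-phase electronic energy, where nothing else is named. The source of both energies and geometries is OrbMol v2, a neural network potential. The computation returns a 20.1 kcal/mol barrier. For the whole step, it has a reaction energy of -7.2 kcal/mol, from start to end of the path. The path started from a single initial conformer. The potential stands in for ωB97M-V in def2-TZVPD. One shift fitted to DFT on like steps lowered the energy of the saddle point by three tenths of a kcal/mol. The sign of the gas-phase reaction energy is no guide to solution, where an allylic sulfoxide is as a rule favoured over its sulfenate, though less so with an electron-poor ring on sulfur.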